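`CO[C:1](=O)[CH-:9]S(C)(=O)=O.CN[C:7](=O)[CH:3]=[CH2:6]`

The carbon C9 in `CO[C:1](=O)[CH-:9]S(C)(=O)=O` carries the formal negative charge and one hydrogen, and two groups sit on it: the ester group, joined through its carbonyl carbon C1, and the methylsulfonyl group. In `CN[C:7](=O)[CH:3]=[CH2:6]` a carbon-carbon double bond joins the methylene end C6 to C3, and C3 is bonded to C7, the carbonyl carbon of an amide whose nitrogen bears one methyl group and one hydrogen.

Drawn whole, the reaction is `CO[C:1](=O)[CH-:9]S(C)(=O)=O.CN[C:7](=O)[CH:3]=[CH2:6]>>CN/[C:7]([O-])=[CH:3]/[CH2:6][C@H:9](S(C)(=O)=O)[C:1](=O)OC`.

The step drawn here, read from left to right, is a conjugate addition to an unsaturated carbonyl compound.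

One bond forms, C9-C6. On the right of the arrow, C3-C7 rises to a double bond and C6-C3 drops to a single bond, as does the bond between C7 and its oxygen. The negative charge, drawn on C9 at the left, stands on the oxygen of C7 at the right. C9 then carries a hydrogen, the ester group, the methylsulfonyl group and C6. C1 is joined to C9 by a single bond on both sides of the arrow. C6 carries two hydrogens on both sides, and C3 carries one. The amide nitrogen keeps its hydrogen and its methyl group.

Now for the path, taken from the reactant end. The level here is B3LYP-D3(BJ)/ma-def2-SVP (with p functions on hydrogen) in a conductor-like polarizable continuum model of dimethyl sulfoxide and the kind of energy electronic energy, save where another is named; a barrier is measured from the complex of the two partners; the geometries were optimised in that medium too. By bond order is meant the Wiberg bond order in the IAO basis. The path runs in one stage. The bond to follow is C9-C6. How far apart do C9 and C6 stand near the start of the stretch in which the bonds change? Once 2% of the stretch of the path in which the bonds change lies behind, the electronic energy at B3LYP-D3(BJ)/ma-def2-SVP (with p functions on hydrogen) in a conductor-like polarizable continuum model of dimethyl sulfoxide has come to 4.4 kcal/mol above the complex of the two partners; C9-C6 measures 2.71 Å (bond order 0.06).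

Where does the transition state lie? 64% of the stretch of the path in which the bonds change lies before the transition state.

What do C9 and C6 show at that saddle point? Once 64% of the stretch of the path in which the bonds change lies behind, the electronic energy at B3LYP-D3(BJ)/ma-def2-SVP (with p functions on hydrogen) in a conductor-like polarizable continuum model of dimethyl sulfoxide has come to 14.0 kcal/mol above the complex of the two partners; C9-C6 measures 1.98 Å (bond order 0.54).

How far has C9-C6 come in bond order there? At the transition state the forming bond stands at 56% of its change in bond order; under 40% counts as early and over 60% as late, so it is central; the per cent of the stretch measures something else, the place on the way.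

How high is the transition state? The calculation gives a barrier of 14.0 kcal/mol in electronic energy above the complex of the two partners at B3LYP-D3(BJ)/ma-def2-SVP (with p functions on hydrogen) in a conductor-like polarizable continuum model of dimethyl sulfoxide. Beside it stands a barrier of 17.9 kcal/mol in electronic energy above the complex of the two partners at ωB97M-V/def2-TZVP//B3LYP-D3(BJ)/ma-def2-SVP (with p functions on hydrogen) in a conductor-like polarizable continuum model of dimethyl sulfoxide.

What does C9-C6 measure toward the close of the stretch? Once 99% of the stretch of the path in which the bonds change lies behind, the electronic energy at B3LYP-D3(BJ)/ma-def2-SVP (with p functions on hydrogen) in a conductor-like polarizable continuum model of dimethyl sulfoxide has come to 7.7 kcal/mol above the complex of the two partners; C9-C6 measures 1.60 Å (bond order 0.91). The path goes on beyond the point at 99% of that stretch: the energy there is still 2.3 kcal/mol above the minimum at the product end of the path. In the calculation, the step has a reaction energy of 5.4 kcal/mol in electronic energy between the minima at the two ends of the path at B3LYP-D3(BJ)/ma-def2-SVP (with p functions on hydrogen) in a conductor-like polarizable continuum model of dimethyl sulfoxide.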